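`[H]/N=[C:2](\N)[C:4](=C)/[C:5](N)=[N:8]/[H]`

Notes to self, migration step. The ring where it all happens runs C2, C4, C5, N8: at the saddle point the reacting atoms form a ring of four atoms. Whole reaction with labels: `[H]/N=[C:2](\N)[C:4](=C)/[C:5](N)=[N:8]/[H]>>[H]/N=[C:2](\N)[NH:8][C:5](N)=[C:4]=C`.

Reading the reactant `[H]/N=[C:2](\N)[C:4](=C)/[C:5](N)=[N:8]/[H]`: C4 is the middle carbon. It carries a terminal methylene by a double bond and two amidine groups, one through C2 and one through C5. N8 is the imine nitrogen on C5. In the product `[H]/N=[C:2](\N)[NH:8][C:5](N)=[C:4]=C` the amidine carbon C2 has moved from carbon to nitrogen. C2-N8 forms. C2-C4 breaks. C5-N8 drops to a single bond, with N8 now bridging C2 and C5. C5-C4 rises to a double bond, so C4 ends up as the central carbon of an allene unit, doubly bonded to both neighbours. One bond forms and one breaks, and the two ring bonds in between swap their order.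

The saddle point and the minima on both sides of it were optimised at B3LYP-D3(BJ)/def2-SVP; every other level is a single point on those structures. Convention for everything below: energies are given in electronic energy at B3LYP-D3(BJ)/def2-SVP in the gas phase, unless something else is named, and a barrier is counted from the minimum at the reactant end of the path.

Questions I want answered. How high is the climb for this shift? What do the other levels give for it, and what is the share of the dispersion term?

Barriers, side by side: the barrier in electronic energy above the minimum at the reactant end of the path in the gas phase, always with the saddle point and the minima on both sides as optimised at B3LYP-D3(BJ)/def2-SVP, comes to 70.3 kcal/mol at B3LYP-D3(BJ)/def2-SVP, 69.5 kcal/mol at B3LYP/def2-SVP and 70.4 kcal/mol at M06-2X/def2-TZVP.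

Next the reaction energies. For the geometry's own level the calculation finds a reaction energy in electronic energy between the minima at the two ends of the path at B3LYP-D3(BJ)/def2-SVP in the gas phase that comes to 24.7 kcal/mol. With the dispersion term left off there is a reaction energy in electronic energy between the minima at the two ends of the path at B3LYP/def2-SVP//B3LYP-D3(BJ)/def2-SVP in the gas phase that comes to 23.5 kcal/mol. The third level has a reaction energy in electronic energy between the minima at the two ends of the path at M06-2X/def2-TZVP//B3LYP-D3(BJ)/def2-SVP in the gas phase that comes to 22.9 kcal/mol.

Now the shifts in the barrier. On the dispersion term: at B3LYP-D3(BJ)/def2-SVP, in electronic energy, the D3(BJ) dispersion term moves the barrier, counted from the minimum at the reactant end of the path, by 0.8 kcal/mol, which counts as about the same. On the third level: in electronic energy in the gas phase, the change from B3LYP-D3(BJ)/def2-SVP to M06-2X/def2-TZVP//B3LYP-D3(BJ)/def2-SVP moves the barrier, counted from the minimum at the reactant end of the path, by 0.2 kcal/mol, which counts as about the same.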